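I begin with the drawing: `C[C:3](C)=[CH:4]N.C=[C:2](C)[NH:1]N>>C=[C:2](C)[C@@H:4](N)[C:3](C)(C)[NH:1]N`. Partner A is `C=[C:2](C)[NH:1]N`, which bears N1 and C2, and partner B is `C[C:3](C)=[CH:4]N`, which bears C3 and C4. The forecaster pictured two separate molecules stitched together while a nitrogen moved to a new carbon. I read the same drawing atom by atom. N1 carries one hydrogen and a second nitrogen. C2 carries a methyl group and a methylene end. C3 carries two methyl groups. C4 carries an amino group and one hydrogen. Now the bookkeeping, and I commit to it. Two bonds form, N1-C3 and C2-C4. One bond breaks, N1-C2. C3-C4 drops to a single bond. The double bond to the methylene end of C2 stays in place. The atoms N1, C2, C4 and C3 make up the ring of four atoms at the transition state.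

The forecaster reasoned that this would be a four-center exchange of one sigma bond and one pi bond for two new sigma bonds. It thought a compact ring with all four atoms in play at once would be awkward for the electrons. The forecaster argued that the orbital phasing of such an exchange would be unfavorable. It reasoned that the second nitrogen on N1 should soften the cost of breaking N1-C2. The forecaster thought the two methyl groups on C3 would raise the barrier and keep N1-C3 long at the transition state. The forecaster reasoned that the amino group on C4 would make C3 the electron-rich end, which would suit attack on N1. It expected C2-C4 to be somewhat longer than N1-C3 at the transition state. The forecaster guessed one figure for the barrier from these costs. It reasoned that considerable reorganization would remain beyond the saddle point. The forecaster concluded that the transition state would be central, with both new bonds in progress.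

Now I turn to the calculation, one question at a time. Which pair of frontier orbitals stands closer? The gap from the HOMO of partner B to the LUMO of partner A at B3LYP-D3(BJ)/def2-SVP, 6.0 eV, is smaller than the gap from the HOMO of partner A to the LUMO of partner B at B3LYP-D3(BJ)/def2-SVP, 6.8 eV.

Next, the height of the climb. Unless something else is named, an energy here is an electronic energy at ωB97M-V/def2-TZVP on geometries from B3LYP-D3(BJ)/def2-SVP in the gas phase, and a barrier is counted from the separated molecules. The calculation finds a barrier in electronic energy above the separated molecules at ωB97M-V/def2-TZVP//B3LYP-D3(BJ)/def2-SVP in the gas phase that comes to 60.0 kcal/mol. The blind forecast of 38.0 kcal/mol for the barrier in electronic energy above the separated molecules at ωB97M-V/def2-TZVP//B3LYP-D3(BJ)/def2-SVP in the gas phase came out 22.0 kcal/mol too low.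

I move on to the geometry of the ring. How far apart are the two carbons of the new carbon-carbon bond at the saddle point? The optimised structure has a C2-C4 distance of 2.06 Å at the transition state. The forecast of 2.15 Å for C2-C4 came out 0.09 Å too long, which counts as a hit. The path ends with a C2-C4 distance of 1.53 Å at the product end of the path.

I take the other bond that forms. The saddle point has an N1-C3 distance of 1.79 Å at the transition state. The forecast of 2.05 Å for N1-C3 came out 0.26 Å too long. Next comes an N1-C3 distance of 1.47 Å at the product end of the path.

That leaves the bond that breaks. The path opens with an N1-C2 distance of 1.39 Å at the reactant end of the path, and the saddle point has an N1-C2 distance of 1.52 Å at the transition state. N1-C3 at the transition state, 1.79 Å, is longer than N1-C2, 1.52 Å.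

What moves at the saddle point? The computed structure has a single imaginary frequency of 473i cm-1. Of the stretching of the three forming and breaking bonds in the imaginary mode, C2-C4 makes up 46%. Of the stretching of the three forming and breaking bonds in the imaginary mode, N1-C3 makes up 52%. Of the stretching of the three forming and breaking bonds in the imaginary mode, N1-C2 makes up 1%. The path runs in one stage. Along the path C2-C4 changes before N1-C2, and along the path N1-C3 changes before N1-C2.

One question remains: how far has each bond come? The bond orders are of Wiberg's kind, in the IAO basis and the charges are IAO charges, at B3LYP-D3(BJ)/def2-SVP. Across the ring I find C2-C4 with a bond order of 0.43 at the transition state, N1-C3 with a bond order of 0.57 and N1-C2 with a bond order of 0.88. The fourth ring bond has C3-C4 with a bond order of 1.12. C2-C4 has covered 44% of the way to its product bond order. N1-C3 has covered 58% of the way to its product bond order. N1-C2 has covered 23% of the way to its product bond order. On average the three forming and breaking bonds stand at 42% of their change in bond order. The blind forecast that the transition state would be central holds: this is a central transition state.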